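`C[Si](C)(C)[C:4]([C@@H:8](F)[CH2:2][CH:1]=[CH2:3])=[CH2:7]`

Question: what number is "the barrier" of the step below, and on which choices does that number depend?

Answer: the reactant carries a trimethylsilyl group on C4, an alkene carbon whose double bond runs to the methylene end C7. Beside C4 stands C8, which bears one fluorine and one hydrogen. C8 is joined to the methylene carbon C2, and C2 is joined to C1, whose double bond runs to the methylene end C3. The step as drawn is `C[Si](C)(C)[C:4]([C@@H:8](F)[CH2:2][CH:1]=[CH2:3])=[CH2:7]>>C[Si](C)(C)/[C:4](=[CH:8]\F)[CH2:7][CH2:3][CH:1]=[CH2:2]`.

Reading the two sides against each other, C3-C7 forms and C2-C8 breaks. C1-C2 rises to a double bond, and C8-C4 rises to a double bond. C3-C1 drops to a single bond, and C4-C7 drops to a single bond. In the product, C8 is an alkene carbon bearing the fluorine, C4 still bears the trimethylsilyl group, and C2 is the methylene end of a terminal alkene. The step drawn here, read from left to right, is a Cope rearrangement. At the saddle point, the reacting atoms form a ring of six atoms, in a chair.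

How high is that saddle point, from where is it counted, and what does each level of theory make of it? Unless something else is named, an energy here is an electronic energy at ωB97M-V/def2-TZVP on geometries from B3LYP-D3(BJ)/def2-SVP in the gas phase and a barrier is counted from the reactant at its lowest located minimum. On that convention, the step has a barrier of 37.7 kcal/mol above the reactant at its lowest located minimum, in electronic energy at ωB97M-V/def2-TZVP//B3LYP-D3(BJ)/def2-SVP in the gas phase.

The reactant here is one molecule, with no partner to separate from. The path also has a starting point of its own, and from there the calculation gives a barrier of 37.7 kcal/mol above the minimum at the reactant end of the path, in electronic energy at ωB97M-V/def2-TZVP//B3LYP-D3(BJ)/def2-SVP in the gas phase.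

What happens to the number when the level of theory changes? Keeping the structures of the saddle point and of the minima on both sides as B3LYP-D3(BJ)/def2-SVP gave them, the barrier in electronic energy above the reactant at its lowest located minimum in the gas phase is 31.8 kcal/mol at B3LYP-D3(BJ)/def2-SVP, 37.4 kcal/mol at ωB97X-D/6-311+G(d,p), 36.9 kcal/mol at ωB97X-D/def2-SVP, 37.2 kcal/mol at ωB97X-D/def2-TZVP and 37.7 kcal/mol at ωB97M-V/def2-TZVP. The level that produced the geometries serves as the reference for each shift. For the first comparison, set against B3LYP-D3(BJ)/def2-SVP, ωB97X-D/6-311+G(d,p)//B3LYP-D3(BJ)/def2-SVP raises the barrier, counted from the reactant at its lowest located minimum, by 5.6 kcal/mol; both barriers are in electronic energy in the gas phase. For the second, set against B3LYP-D3(BJ)/def2-SVP, ωB97X-D/def2-SVP//B3LYP-D3(BJ)/def2-SVP raises the barrier, counted from the reactant at its lowest located minimum, by 5.1 kcal/mol; both barriers are in electronic energy in the gas phase. For the third, set against B3LYP-D3(BJ)/def2-SVP, ωB97X-D/def2-TZVP//B3LYP-D3(BJ)/def2-SVP raises the barrier, counted from the reactant at its lowest located minimum, by 5.4 kcal/mol; both barriers are in electronic energy in the gas phase.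

Where does the step lead? The step has a reaction energy of -0.2 kcal/mol between the minima at the two ends of the path, in electronic energy at B3LYP-D3(BJ)/def2-SVP in the gas phase. It has a reaction energy of 0.6 kcal/mol between the minima at the two ends of the path, in electronic energy at ωB97M-V/def2-TZVP//B3LYP-D3(BJ)/def2-SVP in the gas phase.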